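Two bonds have to be broken in `O=[S:3]1(=O)[CH2:7][C:2](C(F)(F)F)=[CH:1][C@H:6]1c1ccccc1>>O=[S:3]=O.FC(F)(F)[C:2](=[CH2:7])/[CH:1]=[CH:6]/c1ccccc1`, C7-S3 and C6-S3, and no bond has to be made between atoms that start unbonded. The reactant is a five-membered ring of S3, C7, C2, C1 and C6. S3 carries two oxygen atoms as well as its two ring carbons. C7 is a methylene group bonded to S3 and C2. C2 carries the trifluoromethyl group and is doubly bonded to C1, which carries one hydrogen. C6 carries one hydrogen and the phenyl group and is bonded to both C1 and S3; as drawn, it is a stereocentre.

With C7-S3 and C6-S3 broken, S3 keeps its two oxygen atoms and leaves as sulfur dioxide, `O=S=O`. Its neighbours number four in the reactant and two in this product. The ring has five bonds between its atoms, and three of them remain in the open chain of four carbons, C7, C2, C1 and C6. The double bonds of that chain are redrawn. C7-C2 rises to a double bond. C1-C6 rises to a double bond. C2-C1 drops to a single bond. One molecule thus gives two, and the second is the diene `[CH2:7]=[C:2](/[CH:1]=[CH:6]/c1ccccc1)C(F)(F)F`. In the diene, C7 is a methylene end, C2 bears the trifluoromethyl group and C6 bears the phenyl group. The stereocentre at C6 is gone, and the double bond between C1 and C6 is drawn E. No bond within the phenyl ring or the trifluoromethyl group changes in this step.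

Energies are electronic, at B3LYP-D3(BJ)/def2-SVP; the barrier is counted from the minimum at the reactant end of the path; each number in a solvent rests on single points at the gas-phase geometries and is set against the gas phase; 0.5 kcal/mol or less counts as about the same. The calculation gives this extrusion a barrier of 16.3 kcal/mol in the gas phase. In acetonitrile the conductor-like model raises the barrier by 0.6 kcal/mol and SMD raises it by 0.4 kcal/mol: the second counts as about the same as in the gas phase. In toluene the conductor-like model raises the barrier by 0.4 kcal/mol and SMD leaves it unchanged to the tenth of a kcal/mol: both count as about the same as in the gas phase. Between the two solvents in the conductor-like model the barrier differs by 0.2 kcal/mol, which counts as about the same. Charges are IAO charges. The labelled atoms are the ring atoms of the reactant as drawn, sulfur S3 and the carbons C7, C2, C1 and C6; at them C7-S3 and C6-S3 break, C7-C2 and C1-C6 rise to double bonds, and C2-C1 drops to a single bond. Signs aside, the labelled atoms bear 0.59 e less charge at the transition state than at the reactant end of the path. In every 100 steps computed alike whose labelled atoms bear over 0.10 e less charge, signs aside, at the transition state, acetonitrile in the conductor-like model lowers the barrier in 31, raises it in 34 and leaves it about the same in 35: this step belongs to the 34 with the higher barrier; in SMD acetonitrile leaves this step's barrier about the same. B3LYP-D3(BJ)/def2-SVP puts this step's gas-phase barrier too low: on the same geometries ωB97M-V/def2-TZVP gives 30.4 kcal/mol.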